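The forecaster thought first that the two molecules should be strongly polarised at their reacting ends. The step as drawn is `O=C1CC[N+:2](=[CH2:6])[N-:4]1.CC(=O)N[C:5](C)=[CH2:9]>>CC(=O)N[C@:5]1(C)[N:4]2C(=O)CC[N:2]2[CH2:6][CH2:9]1`. The step drawn here, read from left to right, is a 1,3-dipolar cycloaddition of an azomethine imine to an alkene. Partner A is `[CH2:6]=[N+:2]1CCC(=O)[N-:4]1`, which bears N2, N4 and C6, and partner B is `[CH2:9]=[C:5](C)NC(C)=O`, which bears C5 and C9.

Reading the drawing: partner A is built on a five-membered ring with a carbonyl group in it. N2 carries the formal positive charge and is double-bonded to C6, a methylene carbon outside the ring. N4 carries the formal negative charge and is bonded to N2 and to the carbonyl carbon. In partner B, C5 bears a methyl group and an amide nitrogen, and C9 is the terminal methylene carbon, double-bonded to C5. Two bonds form, C6-C9 and N4-C5. C6-N2 drops to a single bond, and C9-C5 drops to a single bond. C5 ends up with four neighbours, none of them hydrogen.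

The forecaster reasoned that N4 should be the nucleophilic end of the dipole and C6 its electrophilic end. The nitrogen on partner B was thought to push density onto C9, which should make C9 nucleophilic and leave C5 to accept N4. The forecaster concluded that C6-C9 would join the two most reactive termini and should be well advanced at the saddle point. The forecaster expected N4-C5 to lag considerably, since C5 would be turning into a quaternary carbon and the neighbouring carbonyl should temper N4 as a nucleophile. With one bond long and the other only moderately short, the transition state should sit on the early side. The forecaster reasoned from the electron-rich alkene and the reactive dipole to a figure for the barrier above the complex, and it judged the two distances at the saddle point in the same way.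

Now the calculation. The saddle point comes with a single imaginary frequency of 360i cm-1. The first question is the distance across the carbon-carbon contact. The optimised structure has C6-C9 measuring 2.09 Å at the transition state. The forecast of 2.15 Å for C6-C9 proved 0.06 Å too long, which counts as a hit. Next, the other terminus, where the computed structure has N4-C5 measuring 2.49 Å. The forecast of 2.65 Å for N4-C5 proved 0.16 Å too long. For a yardstick I take C6-C9 measuring 1.53 Å at the product end of the path and N4-C5 measuring 1.49 Å.

How far have the bonds come in electronic terms? The bond orders are of Wiberg's kind, in the IAO basis and the charges are IAO charges, at B3LYP-D3(BJ)/def2-SVP. The saddle point has a bond order of 0.45 for C6-C9 at the transition state and a bond order of 0.17 for N4-C5. The two drawn double bonds stand at a bond order of 1.35 for C6-N2 and a bond order of 1.43 for C9-C5. Put as progress, C6-C9 stands at 45% of its change in bond order, and N4-C5 stands at 18% of its change in bond order. On average the two forming bonds stand at 31% of their change in bond order. The blind forecast that the transition state would be early holds: the saddle point is early.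

Now the shape of the path. The path runs in one stage. On sequence, along the path C6-C9 changes before N4-C5. The imaginary mode tells the same two bonds apart: C6-C9 makes up 83% of the stretching of the two forming bonds in the imaginary mode, and N4-C5 makes up 17% of the stretching of the two forming bonds in the imaginary mode. Next, the frontier orbitals of the separate partners. The gap from the HOMO of partner B to the LUMO of partner A at B3LYP-D3(BJ)/def2-SVP, 4.4 eV, is smaller than the gap from the HOMO of partner A to the LUMO of partner B at B3LYP-D3(BJ)/def2-SVP, 6.1 eV. At the saddle point itself, partner B has given up 0.14 e of charge at the transition state.

That leaves the energies, so the convention goes down here. Unless something else is named, an energy here is a free energy (low modes after Grimme, 1 atm) at ωB97M-V/def2-TZVP on geometries from B3LYP-D3(BJ)/def2-SVP in the gas phase and a barrier is counted from the complex of the two partners. From one end of the path to the other the calculation gives a reaction energy of -25.9 kcal/mol in free energy (low modes after Grimme, 1 atm) between the minima at the two ends of the path at ωB97M-V/def2-TZVP//B3LYP-D3(BJ)/def2-SVP in the gas phase. The height of the climb comes last. Keeping the structures of the saddle point and of the minima on both sides as B3LYP-D3(BJ)/def2-SVP gave them, the barrier in free energy (low modes after Grimme, 1 atm) above the complex of the two partners in the gas phase is 13.4 kcal/mol at B3LYP-D3(BJ)/def2-SVP, 13.8 kcal/mol at PBE0-D3(BJ)/def2-TZVP, 16.9 kcal/mol at ωB97X-D/6-311+G(d,p), 18.4 kcal/mol at ωB97X-D/def2-TZVP and 17.7 kcal/mol at ωB97M-V/def2-TZVP. The blind forecast of 16.0 kcal/mol for the barrier in free energy (low modes after Grimme, 1 atm) above the complex of the two partners at ωB97M-V/def2-TZVP//B3LYP-D3(BJ)/def2-SVP in the gas phase proved 1.7 kcal/mol too low, which counts as a hit.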